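`[H]/[N:2]=[CH:5]\O.C/[CH:8]=[CH:9]\N>>C[CH:8]1[NH:2][CH:5](O)[CH:9]1N` shows two open-chain molecules, each built around one double bond: an imine whose carbon bears a hydroxyl group, and an alkene with a methyl group at one end and an amino group at the other. The product is a saturated ring of three carbons and one nitrogen. Two bonds form, C9-C5 and C8-N2. In the calculation, the reactant end of the path is one complex in which the two partners lie side by side.

The Wiberg bond orders (IAO basis, at B3LYP-D3(BJ)/def2-SVP) of the bonds that change, each at the reactant end of the path, at the transition state and at the product end: C9-C5 0.00, 0.36, 0.94; C8-N2 0.00, 0.37, 0.99; C9-C8 1.85, 1.20, 0.94; C5-N2 1.89, 1.30, 1.03. A synchronicity of 1 would mean that the bonds that form or break (C9-C5 and C8-N2) have all gone through the same share of their change in bond order at the transition state; it is 1.00, and the bonds that only change their order are not counted in it. The transition state has a single imaginary frequency of 1192i cm-1; of the stretching of the two forming bonds in that mode C9-C5 makes up the largest share, 60%.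

Again reactant end, transition state, product end of the path: the labelled atoms' IAO charges, at B3LYP-D3(BJ)/def2-SVP, in e: C9 -0.06, -0.23, -0.03; C8 -0.18, 0.06, -0.01; N2 -0.49, -0.60, -0.41; C5 0.22, 0.31, 0.19. C9 is the alkene carbon that bears the amino group, and N2 is the imine nitrogen with its one hydrogen; at the transition state C9 is more negative than at the reactant end of the path, by 0.17 e, and than at the product end, by 0.20 e; at the transition state N2 is more negative than at the reactant end of the path, by 0.11 e, and than at the product end, by 0.19 e. C8 is the alkene carbon that bears the methyl group and is joined to N2 in the ring, and on the way to the transition state C8 has become more positive by 0.24 e: the largest such shift among the labelled atoms. The Wiberg orders of an atom's own changing bonds, summed at the reactant end of the path, then at the transition state, then at the product end: C9 (C9-C5 and C9-C8): 1.85, 1.56, 1.88, with its lowest value at the transition state; N2 (C8-N2 and C5-N2): 1.89, 1.67, 2.02, with its lowest value at the transition state; C8 (C8-N2 and C9-C8): 1.85, 1.57, 1.93, with its lowest value at the transition state. Of every 100 labelled atoms, in the steps computed for this set as this one was, that have two or more changing bonds and are more negative at the transition state than at either end of the path, the sum of these bonds' orders is lowest at the transition state, by 0.10 or more against both ends, in 95, neither lowest nor highest by that much in 5, and highest in 0; C9 is one of the 95 with the lowest sum at the transition state; N2 is one of the 95 with the lowest sum at the transition state.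

The reacting atoms C9, C5, N2 and C8 form a ring of four atoms at the transition state, and for reaching it the calculation gives a barrier of 66.5 kcal/mol in electronic energy above the separated molecules at ωB97M-V/def2-TZVP//B3LYP-D3(BJ)/def2-SVP in the gas phase.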